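`c1(ccc(cc1)N(C)C)-c1c(C#N)cc(cc1)[CH2:4][N:6]([C:5]([CH:1]1[CH2:2]CCCC1)=[O:7])[c:3]1cc(ccc1F)/C=C/C(=O)OC`

Start with the groups that flank your axis, C5-N6. C5 carries O7 and, through C1, the cyclohexyl ring; N6 carries the benzylic C4 and, through C3, the fluorinated ring.

`c1(ccc(cc1)N(C)C)-c1c(C#N)cc(cc1)[CH2:4][N:6]([C:5]([CH:1]1[CH2:2]CCCC1)=[O:7])[c:3]1cc(ccc1F)/C=C/C(=O)OC`

The motion is a turn around the bond from carbon to nitrogen of an N-aryl amide. Which groups hold the side of O7? The side of O7 is held by C4 before the turn and by C3 after the turn. Energies and geometries were computed with a neural network potential named OrbMol v2.

A forecaster saw a note on the starting form, the drawing and the kind of step, and no number. It read C5-N6 as an amide bond whose turn broke the overlap of the nitrogen lone pair with the carbonyl, and it took a simple tertiary amide as its yardstick. It then went lower, as the aryl ring on N6 competed for the lone pair and the branched cyclohexyl on C5 crowded the planar start, a crowding relieved on twisting. It gave the fluorine and the electron-poor ring little weight, as they made nitrogen less donating but also held the ring perpendicular to the amide plane. At the saddle it pictured N6 pyramidal and out of conjugation, with the bulky groups staggered and the axis stretched towards a single bond. It judged the start the better minimum, as tertiary anilides favour the ring edge-on beside the acyl group, away from the carbonyl oxygen, whose repulsion with the ring's electron cloud went unscreened in the gas phase. The end form, with the ring near O7 and the benzyl group pushed against the cyclohexyl, therefore had to lie above the start.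

What does the axis do? C5-N6 reads 1.45 Å in the transition structure, against 1.39 Å before the turn and 1.38 Å after the turn. For the axis at the transition state the guess was 1.44 Å, 0.01 Å too short. And the nitrogen? The angle sum at N6 reads about 340° at the saddle, against 353° before the turn and 357° after the turn. The torsion O7-C5-N6-C4 passes from about 5° through 74° in the transition structure to about -170°. At the transition state the torsion O7-C5-N6-C3 comes to -59°; it is about -145° before the turn and about -5° after the turn. At the transition state both groups on N6 lean toward O7, one on each face of the carbonyl plane. C5-O7 goes from 1.22 Å before the turn to 1.20 Å in the transition structure and to 1.22 Å after the turn. Before the turn C5-C1 is 1.53 Å, at the transition state 1.50 Å, after the turn 1.52 Å. Does the cyclohexyl ring stay put? The group joined through C5-C1 turns as well: the dihedral angle N6-C5-C1-C2 runs from about 105° before the turn to 58° in the transition structure and to about -80° after the turn. OrbMol v2 imitates ωB97M-V in def2-TZVPD.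

What does the climb cost? Barriers start from the starting form, in gas-phase electronic energy. The path takes a climb of 10.8 kcal/mol to the saddle point. The barrier comes from one initial conformer. The second minimum sits 2.4 kcal/mol below the first, and from there you pay 13.2 kcal/mol for the reverse step. Just one of the two paths over the top was computed. And the forecast? The forecast of 15.0 kcal/mol for the barrier ended up 4.2 kcal/mol too high. The guess of 2.5 kcal/mol for end minus start turned out 4.9 kcal/mol too high.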